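`[H]/N=[C:7](\NC)[C:6](=O)[CH3:2]`

As drawn, C7 is an amidine carbon bearing an imino group and a methylamino group, its neighbour C6 is a carbonyl carbon, and C2 is the methyl carbon on C6, with H2 as one of its three hydrogens: `[H]/N=[C:7](\NC)[C:6](=O)[CH3:2]>>[H]/N=[CH:7]\NC.O=[C:6]=[CH2:2]`. What changes in this step is this: a carbon-hydrogen bond forms, a carbon-carbon bond breaks, a carbon-hydrogen bond breaks and a carbon-carbon single bond becomes a double bond; the class of this step holds steps that start from one molecule, taken from two public data sets and computed anew, that share one pattern of such changes with it. Of a structure only the changing bonds, and which of them have an atom in common, decide on membership; 10 non-hydrogen atoms is the largest member's size.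

The reactant `[H]/N=[C:7](\NC)[C:6]([CH3:2])=O` is an open-chain acetyl amidine, drawn with no ring and no formal charge. C2 and C7 are both bonded to C6 and have no bond to each other, and H2 passes between these two carbons: C2-H2 breaks and C7-H2 forms. In the same step C7-C6 breaks, and this parts the one molecule into two. C6-C2 rises to a double bond. At the saddle point the reacting atoms C7, C6, C2 and H2 form a ring of four atoms. One product is the amidine `[H]/N=[CH:7]\NC`, in which C7 bears the former H2 in the place of the acetyl group. The other is the ketene `[CH2:2]=[C:6]=O`, in which C6 bears the oxygen and a double bond to C2, and C2 is a methylene end.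

Geometries from B3LYP-D3(BJ)/def2-SVP; on them electronic energies in the gas phase, barriers from the minimum at the reactant end of the path. Between B3LYP/def2-SVP and B3LYP-D3(BJ)/def2-SVP this step's barrier moves by -0.2 kcal/mol: from 85.8 kcal/mol to 85.6 kcal/mol. Its class, 309 steps computed alike, has a median of -0.2 kcal/mol for that change, with eight of ten from -0.6 kcal/mol to +0.3 kcal/mol: this step lies inside that span. The class's median move is small, -0.2 kcal/mol, so it is the allowance that counts; what carries over to a next step computed alike is the barrier at B3LYP/def2-SVP plus the class's median, with an allowance of 0.5 kcal/mol, as an estimate of the barrier at B3LYP-D3(BJ)/def2-SVP: the sum lay that near in eight of ten or more of the steps counted. This step itself: 85.8 kcal/mol at B3LYP/def2-SVP against 85.6 kcal/mol at B3LYP-D3(BJ)/def2-SVP, 0.2 kcal/mol apart; with the median added 85.6 kcal/mol, 0.0 kcal/mol apart: within the allowance. This step is one of the 309 steps counted.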